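Take `C=[C:6](C)[CH:2]=O.C[C:7](N)=[O:8]>>C=[C:6](C)[C@:7](C)(N)[O:8][CH:2]=O`: how high is the barrier of this step, and what do I allow for on a next step of its kind?

Two bonds have to be made, C7-C6 and O8-C2, and one has to be broken, C6-C2, while C7-O8 drops to a single bond. The steps classed with this one are steps that start from two molecules, taken from a public data set and computed anew; they share one pattern of bonds with it: a carbon-carbon bond forms, a carbon-oxygen bond forms, a carbon-carbon bond breaks and a carbon-oxygen double bond becomes a single bond. The class takes in which changing bonds share an atom and leaves out all else in a structure; in size the members go up to 10 non-hydrogen atoms.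

Let us read the two molecules one at a time. The aldehyde is methacrolein. Its C6 is the inner alkene carbon: it is doubly bonded to a methylene end, it bears a methyl group, and a single bond joins it to the aldehyde carbon C2, which carries one hydrogen and a doubly bonded oxygen. The other molecule is acetamide, whose carbonyl carbon C7 carries a methyl group and an amino group and is doubly bonded to O8. At the saddle point the reacting atoms C6, C2, O8 and C7 form a ring of four atoms. In the product C7 is a stereocentre that bears the alkenyl carbon C6, O8, the methyl group and the amino group. O8 now links C7 to C2, and that makes a formate group.

Electronic energies in the gas phase, barriers from the separated molecules; both levels on geometries from B3LYP-D3(BJ)/def2-SVP.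

At B3LYP-D3(BJ)/def2-SVP this step's barrier is 60.1 kcal/mol, at ωB97M-V/def2-TZVP 62.8 kcal/mol: a move by +2.7 kcal/mol. Of its class 73 steps are computed alike: for them that move has a median of +3.8 kcal/mol, and eight of ten lie between +2.1 kcal/mol and +5.8 kcal/mol: this step lies inside that span. Take the barrier at B3LYP-D3(BJ)/def2-SVP of a next step computed alike and add the median of its class; the barrier at ωB97M-V/def2-TZVP should lie within 2.0 kcal/mol of that: the sum lay that near in eight of ten or more of the steps counted. Left as it stands, this step's 60.1 kcal/mol at B3LYP-D3(BJ)/def2-SVP lies 2.7 kcal/mol from its barrier at ωB97M-V/def2-TZVP; once the median is added the distance is 1.1 kcal/mol (the sum: 63.9 kcal/mol): within the allowance. This step belongs to the 73 steps counted.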